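`C/[N+:8]([O-:4])=[CH:1]/C1CC1.O=C1OC[CH:6]=[CH:3]1`

Notes to self on this step. On the nitrone, C1 carries one hydrogen and a cyclopropyl ring and is double-bonded to N8. N8 carries a methyl group and O4, with a formal plus charge on N8 and a formal minus charge on O4. The reacting chain is therefore C1, N8 and O4, with the cyclopropyl ring right on its carbon end. The other partner is a five-membered lactone ring with one carbon-carbon double bond. In it, C3 is bonded to the carbonyl carbon of the ester group, and C6 is bonded to the ring methylene, which in turn carries the ring oxygen. Each of C3 and C6 also carries one hydrogen.

Written out, the reaction is `C/[N+:8]([O-:4])=[CH:1]/C1CC1.O=C1OC[CH:6]=[CH:3]1>>C[N:8]1[O:4][C@@H:6]2COC(=O)[C@@H:3]2[C@H:1]1C1CC1`.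

As drawn, from left to right, this step is a 1,3-dipolar cycloaddition of a nitrone to an alkene.

Reading across the arrow, C1 ends up bonded to C3, and O4 ends up bonded to C6. Two new bonds form, C1-C3 and O4-C6. C1-N8 drops to a single bond, and C3-C6 drops to a single bond as well. The product has two five-membered rings fused along a shared bond. The cyclopropyl ring stays on C1, the methyl group stays on N8, and the ester group stays in its ring.

Along the path the bonds change in one stage. One convention for these notes: what follows is electronic energy at B3LYP-D3(BJ)/def2-SVP in the gas phase, with each barrier counted from the complex of the two partners, wherever nothing else is named. Another one: bond orders are Wiberg bond orders in the IAO basis.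

Start the walk at the two gaps that must close, C1-C3 and O4-C6. 4% into the stretch of the path in which the bonds change, the electronic energy at B3LYP-D3(BJ)/def2-SVP in the gas phase stands at 5.1 kcal/mol above the complex of the two partners; C1-C3 is 2.80 Å long (bond order 0.04), O4-C6 is 2.50 Å long (0.07).

The transition state in the calculation is endo: the rest of the ring that holds C3 and C6 points to the side of N8. Where does the transition state lie? The transition state comes at 58% of the stretch of the path in which the bonds change. How much of the change in bond order has happened there? The two forming bonds have made 44% of their change in bond order at the transition state, on average: by that measure (under 40% early, over 60% late) it is central; where it lies on the way, in per cent of the stretch, is another measure. How high is that transition state? The climb comes out as a barrier of 18.3 kcal/mol at B3LYP-D3(BJ)/def2-SVP in the gas phase, in electronic energy, above the complex of the two partners. Beside it stands a barrier of 19.9 kcal/mol at ωB97M-V/def2-TZVP//B3LYP-D3(BJ)/def2-SVP in the gas phase, in electronic energy, above the complex of the two partners.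

Now C1-C3 and O4-C6 once more, on the other side of the transition state. 75% into the stretch of the path in which the bonds change, the electronic energy at B3LYP-D3(BJ)/def2-SVP in the gas phase stands at 12.7 kcal/mol above the complex of the two partners; C1-C3 is 1.97 Å long (bond order 0.63), O4-C6 is 1.74 Å long (0.69).

From the point at 75% of that stretch the energy has 25.7 kcal/mol yet to fall to the minimum at the product end of the path. The step shows a reaction energy of -13.0 kcal/mol at B3LYP-D3(BJ)/def2-SVP in the gas phase, in electronic energy, between the minima at the two ends of the path.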